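What can be read from the drawing alone, and what stays hidden? The reaction as drawn is `C[CH:3](C)[CH:7]=O.N/[CH:1]=[CH:2]\N>>C[CH:3](C)[C@@H:1](N)[C@@H:2](N)[CH:7]=O`. Partner A is `C[CH:3](C)[CH:7]=O`, which bears C3 and C7, and partner B is `N/[CH:1]=[CH:2]\N`, which bears C1 and C2. In partner A, C7 is the formyl carbon, double-bonded to oxygen and carrying one hydrogen, and C3 is the carbon with two methyl groups, joined to C7 by a single bond. In partner B, C1 and C2 are joined by a double bond, and each carries one amino group. Reading across the arrow, C3-C7 breaks, C3-C1 forms, C7-C2 forms and C2-C1 drops to a single bond. The reacting atoms C1, C2, C3 and C7 form a ring of four atoms at the transition state. A forecaster working from these structures would see all of that and would see no number: no energy, no length and no charge.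

The forecaster reasoned that no pericyclic pathway with proper orbital symmetry would be open for putting a double bond into an unactivated carbon-carbon single bond. It concluded that the transition state would have to be reached by brute force. The forecaster expected the price of breaking a carbon-carbon bond in a four-membered arrangement to outweigh any relief from the amino groups and the polar carbonyl, and it concluded that this price would fix the barrier. The forecaster reasoned that the two amino groups would make C1 and C2 nucleophilic, and that C7 would be the electrophilic site of partner A. It expected C7-C2 to begin forming well ahead of C3-C1, since the carbonyl oxygen could absorb negative charge as C2 approached. The forecaster pictured C7-C2 as fairly short and C3-C1 as still long. It concluded that the transition state would be central overall, with an advanced C7-C2 balanced against a lagging C3-C1.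

The thing to pin down is a distance: how close have C7 and C2 come? The optimised geometry has C7-C2 at 1.59 Å at the transition state. The forecast of 1.95 Å for C7-C2 is 0.36 Å longer than the calculated value. And the atoms of the other new bond, how far apart are they? The calculation finds C3-C1 at 2.52 Å. The forecast of 2.25 Å for C3-C1 is 0.27 Å shorter than the calculated value. Against what yardstick should those two distances be read? The computed structures supply C7-C2 at 1.51 Å at the product end of the path and C3-C1 at 1.56 Å. For the bond that breaks, the path offers C3-C7 at 1.51 Å at the reactant end of the path and C3-C7 at 2.01 Å at the transition state.

Distances alone leave a question open: how much bonding exists at that geometry? Bond orders are Wiberg bond orders in the IAO basis and charges are IAO charges, at B3LYP-D3(BJ)/def2-SVP. The three bonds in play carry a C7-C2 bond order of 0.84 at the transition state, a C3-C1 bond order of 0.18 and a C3-C7 bond order of 0.53. The bond between the two alkene carbons shows a C2-C1 bond order of 1.02. Raw bond orders still need a scale, and each bond's own change along the path provides one. On that scale, C7-C2 stands at 86% of its change in bond order. C3-C1 stands at 19% of its change in bond order, and C3-C7 stands at 46% of its change in bond order. On average the three forming and breaking bonds stand at 50% of their change in bond order. The calculation also assigns a synchronicity of 0.65 at the transition state. The blind forecast that the transition state would be central holds: the saddle point is central.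

Does the path pause anywhere on the way across? Along the path the bonds change in one stage. As for the sequence, along the path C7-C2 changes before C3-C7. Which motion carries the system over the top? The saddle point has a single imaginary frequency of 495i cm-1. Within that mode, of the stretching of the three forming and breaking bonds in the imaginary mode, C3-C7 makes up 74%.

Does charge pass between the two molecules? Partner B has given up 0.48 e of charge at the transition state, and partner A has taken up 0.48 e of charge at the transition state. On the atoms themselves, the calculation has -0.05 e on C1 at the reactant end of the path and 0.10 e on C1 at the transition state. The formyl carbon shows 0.28 e on C7 at the reactant end of the path and 0.18 e on C7 at the transition state.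

What remains is the cost, and a cost means nothing until its terms are stated: energies are given in electronic energy at M06-2X/def2-TZVP//B3LYP-D3(BJ)/def2-SVP in the gas phase, unless something else is named, and a barrier is counted from the separated molecules. Bending partner A into this shape takes an electronic distortion energy of partner A of 70.1 kcal/mol at B3LYP-D3(BJ)/def2-SVP in the gas phase. Bending partner B takes an electronic distortion energy of partner B of 23.1 kcal/mol at B3LYP-D3(BJ)/def2-SVP in the gas phase. The contact between the two bent molecules brings an electronic interaction energy of -50.4 kcal/mol between the two distorted partners at the transition state at B3LYP-D3(BJ)/def2-SVP in the gas phase. How high, then, is the pass? The barrier in electronic energy above the separated molecules in the gas phase, always with the saddle point and the minima on both sides as optimised at B3LYP-D3(BJ)/def2-SVP, comes to 42.8 kcal/mol at B3LYP-D3(BJ)/def2-SVP, 50.0 kcal/mol at ωB97M-V/def2-TZVP and 50.5 kcal/mol at M06-2X/def2-TZVP. The blind forecast of 52.0 kcal/mol for the barrier in electronic energy above the separated molecules at M06-2X/def2-TZVP//B3LYP-D3(BJ)/def2-SVP in the gas phase lies 1.5 kcal/mol over the calculated value and counts as a hit.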